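`C=C/[CH:4]=[N+:7](\C)[CH2-:3].C/[CH:9]=[CH:8]/CC#N`

Question: what does an acetyl group in place of a vinyl group on C4 of the dipole do to the barrier and the transition state of this cycloaddition?

Both reactions use the same alkene, `C/[CH:9]=[CH:8]/CC#N`, with a methyl group on C9 and a cyanomethyl group on C8. Both dipoles also share a core: C3 is a methylene end bonded to N7, N7 carries a methyl group, and C4 is doubly bonded to N7. The vinyl reaction is drawn as `C=C/[CH:4]=[N+:7](\C)[CH2-:3].C/[CH:9]=[CH:8]/CC#N>>C=C[C@H:4]1[N:7](C)[CH2:3][C@@H:8](CC#N)[C@@H:9]1C`, and the acetyl reaction as `C/[N+:7]([CH2-:3])=[CH:4]\[C:5](C)=O.C/[CH:9]=[CH:8]/CC#N>>C[N:7]1[CH2:3][C@H:8](CC#N)[C@@H:9](C)[C@@H:4]1[C:5](C)=O`. In each, C4-C9 and C3-C8 form, C9-C8 and C4-N7 drop to single bonds, and a ring of five atoms closes through N7, C3, C8, C9 and C4.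

The one difference is the group on C4. It sits directly on an atom that gains a bond in this step. What does that do to the barrier? How far has each new bond come at the transition state, and what charge sits on each end of the dipole?

The setting, unless another is named: electronic energy, ωB97M-V/def2-TZVP//B3LYP-D3(BJ)/def2-SVP, the gas phase, with a barrier measured from the separated molecules. In the calculation, from the vinyl member to the acetyl member the barrier in electronic energy above the separated molecules at ωB97M-V/def2-TZVP//B3LYP-D3(BJ)/def2-SVP in the gas phase goes up by 5.0 kcal/mol, from -1.1 kcal/mol to 3.9 kcal/mol. A second pair of barrier values stands beside these: the barrier in electronic energy above the separated molecules at B3LYP-D3(BJ)/def2-SVP in the gas phase for the vinyl member, -3.9 kcal/mol, is lower than that for the acetyl member, -0.1 kcal/mol.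

Now the transition states. Both are exo, and in the acetyl member the carbonyl group is s-cis. Bond orders are Wiberg bond orders in the IAO basis and charges are IAO charges, at B3LYP-D3(BJ)/def2-SVP. Along the path, the transition state is early in both members.

The new bond on the atom bearing the changed group is C4-C9, and the atoms of the alkene belong to the same question. Here the computed structures give this result: the two members are about the same in the share of its change in bond order that C4-C9 has made, the charge on C9 and the charge on C8, all at the transition state. The other new bond is C3-C8, at the opposite end of the dipole. For this bond, the share of its change in bond order that C3-C8 has made at the transition state of the acetyl member, 37%, is larger than that at the transition state of the vinyl member, 31%.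

Where does each step end? In the calculation, the reaction energy in electronic energy between the separate, relaxed molecules of the two sides at ωB97M-V/def2-TZVP//B3LYP-D3(BJ)/def2-SVP in the gas phase for the acetyl member, -61.8 kcal/mol, is higher than that for the vinyl member, -71.1 kcal/mol.

Back at the transition states, C4 bears the changed group, and its charge is the next question. At this atom, the charge on C4 at the transition state of the acetyl member, -0.18 e, is more negative than that at the transition state of the vinyl member, -0.12 e. At the methylene end of the dipole, the charge on C3 at the transition state of the acetyl member, -0.20 e, is more positive than that at the transition state of the vinyl member, -0.25 e.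

Does the barrier go along with the charge on C3 in this pair?

In this pair the lower barrier in electronic energy above the separated molecules at ωB97M-V/def2-TZVP//B3LYP-D3(BJ)/def2-SVP in the gas phase goes with the more negative charge on C3 at the transition state.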